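`CC(=O)/[CH:7]=[N+:5](/C)[O-:9].CC(=O)O[CH:8]=[CH2:6]>>CC(=O)O[C@@H:8]1[O:9][N:5](C)[C@H:7](C(C)=O)[CH2:6]1`

`CC(=O)/[CH:7]=[N+:5](/C)[O-:9].N#CC[CH:8]=[CH2:6]>>CC(=O)[C@@H:7]1[N:5](C)[O:9][C@H:8](CC#N)[CH2:6]1`

Taken from left to right as drawn, the one reaction is a 1,3-dipolar cycloaddition of a nitrone to an alkene and so is the other.

The acetoxy member and the cyanomethyl member start from the same nitrone, and the same labelled atoms carry the change in each. In this nitrone C7 bears an acetyl group and is double-bonded to N5; N5 carries a methyl group and O9, with a formal positive charge on N5 and a formal negative charge on O9. The second molecule on each left-hand side is an alkene, with C6 as its methylene end and C8 as the carbon that bears the substituent. On each right-hand side stands one molecule, a five-membered ring of C8, O9, N5, C7 and C6, and both formal charges are gone. Two bonds are new, C7-C6 and O9-C8. C7-N5 drops to a single bond, and so does C6-C8. The one changed group sits on C8, an atom whose bonds change, on both sides of the reaction. In the acetoxy member it is the acetoxy group, joined to C8 through its ester oxygen; in the cyanomethyl member it is the cyanomethyl group, joined to C8 through its methylene carbon, which carries the cyano group.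

The reaction energies compared come from the single level B3LYP-D3(BJ)/def2-SVP, for the gas phase; reactants and products keep the structures optimised at B3LYP-D3(BJ)/def2-SVP, where their harmonic frequencies are computed as well; one definition serves both members: right-hand side less left-hand side, taken between the separate, relaxed molecules of the two sides; a difference of 1.0 kcal/mol or less is too close to call; above that, the lower reaction energy is the more negative or less positive one; zero-point correction means adding, for each molecule, the energy that its harmonic vibrations keep at absolute zero.

The acetoxy member's reaction energy in electronic energy amounts to -33.8 kcal/mol, the cyanomethyl member's to -30.8 kcal/mol; the acetoxy member's reaction energy is the lower of the two, by 3.0 kcal/mol.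

In the zero-point-corrected energy the acetoxy member shows a reaction energy of -29.9 kcal/mol, the cyanomethyl member one of -27.0 kcal/mol; the difference comes to 2.9 kcal/mol, and the lower value belongs to the acetoxy member.

Subtracting the acetoxy member's reaction energy from the cyanomethyl member's gives the energy of a formal exchange: the cyanomethyl member's reaction forwards, the acetoxy member's backwards.

Between electronic energy and the zero-point-corrected energy the shifts in reaction energy are +3.9 kcal/mol for the acetoxy member, +3.8 kcal/mol for the cyanomethyl member; the difference between the two changes by 0.1 kcal/mol, from +3.0 kcal/mol to +2.9 kcal/mol.

From 353 reactions of this class 286 pairs were formed and counted: 0.2 kcal/mol is the median size of a difference's change, 4.3 kcal/mol that of a reaction energy's shift; in eight pairs out of ten the change is 0.5 kcal/mol or less; of 195 pairs with a lower member in electronic energy, that member is still the lower in the zero-point-corrected energy in 190, the other one in none, and the call is too close in 5; this pair was itself counted.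

For a pair of the class that was not counted, take the difference in the zero-point-corrected energy to be its value in electronic energy: within 0.5 kcal/mol of that value eight times out of ten; in 190 of the 195 ranked pairs the lower member stays the same; the 0.2 kcal/mol of a difference compares with 4.3 kcal/mol for a reaction energy on its own: at least double; the accuracy of the harmonic treatment is not what these counts test.

The rule, applied to this pair, misses by 0.1 kcal/mol, within the 0.5 kcal/mol allowed; the ranking is the same both times: the acetoxy member lies lower in electronic energy and in the zero-point-corrected energy.

How often such an estimate holds was counted on some computed cases of the class; for further cases it may hold less often.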